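In `CCC(=O)C[S:9][O:1][CH2:2][C:5]#[CH:4]>>CCC(=O)C[S@:9]([CH:4]=[C:5]=[CH2:2])=[O:1]` the bonds to account for are C4-S9, which forms, and C2-O1, which breaks. Read the left side atom by atom. S9 carries O1 and the methylene end of the ketone chain. O1 is bonded to the methylene carbon C2, C2 is joined to C5, and C5 is tied to the terminal carbon C4 by a triple bond. On the right, S9 is bonded to C4, and the three carbons C4, C5 and C2 form an unbroken chain of two double bonds. C5-C2 rises to a double bond. O1-S9 rises to a double bond. C4-C5 is drawn triple on the left and double on the right. At the transition state the reacting atoms form a ring of five atoms.

As drawn, from left to right, this step is a [2,3]-sigmatropic rearrangement of a propargylic sulfenate to an allenyl sulfoxide.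

A sceptic has to ask what a quoted barrier for this step actually refers to. One saddle point can carry several correct numbers. Which kind of energy is meant? From which starting point is it counted?

Energies are given in electronic energy at ωB97M-V/def2-TZVP//B3LYP-D3(BJ)/def2-SVP in the gas phase, unless something else is named, and a barrier is counted from the reactant at its lowest located minimum. The calculation gives a barrier of 24.6 kcal/mol in electronic energy above the reactant at its lowest located minimum at ωB97M-V/def2-TZVP//B3LYP-D3(BJ)/def2-SVP in the gas phase.

What happens once the bare electronic energy is left behind? Zero-point energy is the next thing to ask about, and with it the saddle point has a barrier of 23.0 kcal/mol in electronic energy with zero-point energy above the reactant at its lowest located minimum at ωB97M-V/def2-TZVP//B3LYP-D3(BJ)/def2-SVP in the gas phase. Going from electronic energy to electronic energy with zero-point energy at B3LYP-D3(BJ)/def2-SVP in the gas phase lowers the barrier, counted from the reactant at its lowest located minimum, by 1.6 kcal/mol.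

What does enthalpy make of the same saddle point? The count comes to a barrier of 22.7 kcal/mol in enthalpy above the reactant at its lowest located minimum at ωB97M-V/def2-TZVP//B3LYP-D3(BJ)/def2-SVP in the gas phase.

And free energy? In the harmonic treatment the saddle point has a barrier of 23.5 kcal/mol in free energy (harmonic, 1 atm) above the reactant at its lowest located minimum at ωB97M-V/def2-TZVP//B3LYP-D3(BJ)/def2-SVP in the gas phase. How do the low modes bear on that number? Treating them separately gives a barrier of 23.3 kcal/mol in free energy (low modes after Grimme, 1 atm) above the reactant at its lowest located minimum at ωB97M-V/def2-TZVP//B3LYP-D3(BJ)/def2-SVP in the gas phase.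

One choice remains within the free energy. The standard state of a free energy in a dissolved system is the fixed reference concentration at which every species is taken when that free energy is counted. What does this reference do here? The harmonic route now arrives at a barrier of 23.5 kcal/mol in free energy (harmonic, 1 M) above the reactant at its lowest located minimum at ωB97M-V/def2-TZVP//B3LYP-D3(BJ)/def2-SVP in the gas phase. The route with treated low modes arrives at a barrier of 23.3 kcal/mol in free energy (low modes after Grimme, 1 M) above the reactant at its lowest located minimum at ωB97M-V/def2-TZVP//B3LYP-D3(BJ)/def2-SVP in the gas phase.

Every figure so far is counted from the reactant at its lowest located minimum. Where else can a count begin? The minimum at the reactant end of the path is a starting point of its own. Counted from there, the saddle point has a barrier of 24.0 kcal/mol in electronic energy above the minimum at the reactant end of the path at ωB97M-V/def2-TZVP//B3LYP-D3(BJ)/def2-SVP in the gas phase.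

Where does the step lead?

The step has a reaction energy of -3.1 kcal/mol in electronic energy between the minima at the two ends of the path at ωB97M-V/def2-TZVP//B3LYP-D3(BJ)/def2-SVP in the gas phase.

The step also has a reaction energy of 5.4 kcal/mol in electronic energy between the minima at the two ends of the path at B3LYP-D3(BJ)/def2-SVP in the gas phase.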